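`C[C:1](C)([O:2]C[C:5](O)=[O:3])[CH3:6]`

The question: how high is the barrier of this step at each of three levels of theory, and how far do those levels stand apart for this one saddle point?

At the saddle point the reacting atoms form a ring of six atoms, C1, C6, H6, O3, C5 and O2, and the step is `C[C:1](C)([O:2]C[C:5](O)=[O:3])[CH3:6]>>C[C:1](C)=[CH2:6].O[C:5]1([OH:3])C[O:2]1`. The drawn structures say what has to change around that ring. C6 is a methyl carbon on C1, C1 carries the ether oxygen O2, and O3 is the doubly bonded oxygen on C5 of the acid group. The C6-H6 bond breaks and the O3-H6 bond forms, and the hydrogen passes from carbon to oxygen. The C1-O2 bond breaks and the C5-O2 bond forms. C1-C6 rises to a double bond, which gives `C=C(C)C`. C5-O3 drops to a single bond, and C5 ends with two hydroxyl groups in the three-membered ring of `O[C:5]1([OH:3])C[O:2]1`, whose third ring atom is the methylene carbon that lay between O2 and C5.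

The saddle point and the minima on both sides were optimised at B3LYP-D3(BJ)/def2-SVP in gas phase; B3LYP/def2-SVP and ωB97M-V/def2-TZVP are single points on those geometries. What barrier does the geometry's own level give? What do the two single points give for the same saddle point? And how far does each lie from the first figure?

Barriers are counted from the minimum at the reactant end of the path; unless something else is named they are given in electronic energy, in the gas phase, at B3LYP-D3(BJ)/def2-SVP. For this step the calculation gives a 69.7 kcal/mol barrier in electronic energy above the minimum at the reactant end of the path at B3LYP-D3(BJ)/def2-SVP in the gas phase. The first single point yields a 70.6 kcal/mol barrier in electronic energy above the minimum at the reactant end of the path at B3LYP/def2-SVP//B3LYP-D3(BJ)/def2-SVP in the gas phase. The second single point comes to a 74.1 kcal/mol barrier in electronic energy above the minimum at the reactant end of the path at ωB97M-V/def2-TZVP//B3LYP-D3(BJ)/def2-SVP in the gas phase.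

The two ends of the path carry a number of their own, the reaction energy, and the same three levels answer in the same order. Here the step stands at a 44.4 kcal/mol reaction energy in electronic energy between the minima at the two ends of the path at B3LYP-D3(BJ)/def2-SVP in the gas phase. Next comes a 43.1 kcal/mol reaction energy in electronic energy between the minima at the two ends of the path at B3LYP/def2-SVP//B3LYP-D3(BJ)/def2-SVP in the gas phase. The remaining entry is a 42.4 kcal/mol reaction energy in electronic energy between the minima at the two ends of the path at ωB97M-V/def2-TZVP//B3LYP-D3(BJ)/def2-SVP in the gas phase.

That leaves the distance of each single point from the geometry's own level, barrier by barrier. For the first of them, set against B3LYP-D3(BJ)/def2-SVP, B3LYP/def2-SVP//B3LYP-D3(BJ)/def2-SVP moves the barrier, counted from the minimum at the reactant end of the path, by 0.9 kcal/mol, which counts as about the same, both in electronic energy in the gas phase. For the second, set against B3LYP-D3(BJ)/def2-SVP, ωB97M-V/def2-TZVP//B3LYP-D3(BJ)/def2-SVP raises the barrier, counted from the minimum at the reactant end of the path, by 4.4 kcal/mol, both in electronic energy in the gas phase.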